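`CC(C)(C)O/[CH:7]=[CH:1]/[CH2:4][O:5][C:6]#[N:9]`

A tert-butoxy group on C7 and a cyanate group on C4 are the two groups that sit at the reacting atoms of `CC(C)(C)O/[CH:7]=[CH:1]/[CH2:4][O:5][C:6]#[N:9]>>CC(C)(C)O[C@@H:7]([CH:1]=[CH2:4])[N:9]=[C:6]=[O:5]`. In the reactant, the oxygen of the tert-butoxy group is bonded to C7, and its tert-butyl part has three methyl groups on one central carbon. C7 also carries one hydrogen and is one end of the carbon-carbon double bond. The other end of that double bond is C1, which bears one hydrogen and no other group and links C7 to C4. C4 is a methylene carbon with two hydrogens, and its remaining bond goes to O5. O5 is bonded to C6, the carbon of the cyano group. C6 bears no hydrogen, and N9, at the end of the chain, bears no group other than C6.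

As drawn, from left to right, this step is a [3,3]-sigmatropic rearrangement of an allylic cyanate or thiocyanate to an isocyanate or isothiocyanate.

Of the bonds on the reacting atoms, one forms and one breaks. N9-C7 forms, joining the end nitrogen of the cyano group to the carbon that holds the tert-butoxy group. O5-C4 breaks, parting the oxygen from the methylene carbon. Four other bonds change their order in the same step. C6-O5 rises to a double bond, and N9-C6 drops from a triple bond to a double bond. C4-C1 rises to a double bond, and C1-C7 drops to a single bond. At the saddle point, C7, C1, C4, O5, C6 and N9 form a ring of six atoms.

The product carries the same tert-butoxy group on C7, whose bond to that oxygen stands on neither side of the list of changes. C7 now holds four different groups: a hydrogen, the tert-butoxy group, the nitrogen N9 of an isocyanate group, and a vinyl group made of C1 and C4. It is a stereocentre, drawn with one configuration. C4 is the methylene end of the vinyl group. In the isocyanate group, C6 stands between N9 and O5, and O5 is the end atom.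

Counted from the minimum at the reactant end of the path, the energies are electronic, at B3LYP-D3(BJ)/def2-SVP in the gas phase; how far a bond has come is measured by the share made of its change in Wiberg bond order from end to end of the path. The barrier comes to 5.8 kcal/mol, the reaction energy to -23.8 kcal/mol. The saddle point in numbers: N9-C7 2.77 Å (bond order 0.07) and O5-C4 1.99 Å (bond order 0.35). On the mean the two forming and breaking bonds have come 31% of their way at the saddle point; the 162 steps of its class computed alike show a median of 38%, eight of ten between 34% and 41%: this step lies under the lower end of that span. Cut in two at their median reaction energy, -29.8 kcal/mol, these steps part so: the more downhill half has its saddle points at a median of 36%, the other half at 40%: in this class the bonds have come less far at the saddle points of the more downhill steps; this step is of the less downhill half. Three classes, computed alike and ordered by their median reaction energies, each with that median and, behind it, the median of how far the bonds have come at its saddle points: 165 steps of the kind a Curtius rearrangement: -47.7 kcal/mol, 35%; this step's own class, 162 steps: -29.8 kcal/mol, 38%; 210 steps of the kind a Diels-Alder reaction of an azine with an alkene: -7.0 kcal/mol, 42%. Within 4 points of the median of this step's class: there lie eight of ten or more of its steps, and so much a next step of the class has to allow for; less far the more downhill that next step is. At the more reliable ωB97M-V/def2-TZVP the median reaction energy for the Curtius rearrangement would be about -56 kcal/mol in place of -47.7 kcal/mol. At ωB97M-V/def2-TZVP the median reaction energy for the Diels-Alder reaction of an azine with an alkene would be about -13 kcal/mol in place of -7.0 kcal/mol.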